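The forecaster's first thought on seeing `O=[C:1]1[CH2:6][CH:8]=[C:9]1C(F)(F)F>>O=[C:1]=[C:9](C(F)(F)F)[CH:8]=[CH2:6]` was of the one ring bond that should break.

As drawn, from left to right, this step is an electrocyclic ring opening of a cyclobutenone to a vinylketene.

The drawing is plain to read. On the left stands a four-membered ring: C1 carries the carbonyl oxygen, C6 is a methylene carbon, C8 and C9 share the ring double bond, and the trifluoromethyl group stands on C9. On the right the ring is gone. C1-C6 breaks, C1-C9 rises to a double bond, C8-C6 rises to a double bond, and C9-C8 drops to a single bond. Read along the product, the chain runs C1, C9, C8, C6, with the trifluoromethyl group still on C9 and the oxygen still on C1. C1 and C9 are the two carbons of the ketene, and C6 is the end of a vinyl group. Both sides are one molecule, with nothing added and nothing lost.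

The forecaster reasoned that nothing on C6 would help the bond break, since that carbon carried only hydrogens. The forecaster expected the trifluoromethyl group to have a mild effect on the barrier, since it stood on C9 and off the breaking bond. The forecaster argued that a slight rise from that group should be offset by the opening of the four-membered ring. The forecaster thought the carbonyl should make this opening easier than in a ring without one, since its pi electrons would take part at the transition state. With these points in hand the forecaster guessed a figure for the barrier. The forecaster pictured the breaking bond stretched at the transition state, with the ring distorted and the ketene and vinyl double bonds unfinished. From that picture the forecaster guessed a figure for the length of C1-C6. The forecaster assumed a step close to thermoneutral overall, and it reasoned that such a step should have a central transition state.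

Now to the calculation. The optimised saddle point has a single imaginary frequency of 692i cm-1. Along the path the bonds change in one stage.

Start with the bond that has to go. The path opens with C1-C6 measuring 1.57 Å at the reactant end of the path and comes to C1-C6 measuring 2.08 Å at the transition state. For that distance, the forecast of 2.10 Å for C1-C6 is 0.02 Å longer than the calculated value and counts as a hit.

Next comes the price of getting there. Barriers are counted from the reactant at its lowest located minimum; unless something else is named they are given in electronic energy, in the gas phase, at ωB97M-V/def2-TZVP//B3LYP-D3(BJ)/def2-SVP. Over the whole step the calculation arrives at a reaction energy in electronic energy between the separate, relaxed molecules of the two sides at ωB97M-V/def2-TZVP//B3LYP-D3(BJ)/def2-SVP in the gas phase that comes to -2.9 kcal/mol. A chemist planning a run will ask what the surroundings do to the climb. With one medium, going from the gas phase to the SMD (solvation model based on density) continuum model of acetonitrile at B3LYP-D3(BJ)/def2-SVP, in electronic energy, raises the barrier, counted from the reactant at its lowest located minimum, by 2.6 kcal/mol. With a second, going from the gas phase to the SMD (solvation model based on density) continuum model of toluene at B3LYP-D3(BJ)/def2-SVP, in electronic energy, raises the barrier, counted from the reactant at its lowest located minimum, by 1.8 kcal/mol. As for the choice of method, the barrier in electronic energy above the reactant at its lowest located minimum in the gas phase, always with the saddle point and the minima on both sides as optimised at B3LYP-D3(BJ)/def2-SVP, comes to 25.0 kcal/mol at B3LYP-D3(BJ)/def2-SVP, 26.1 kcal/mol at B3LYP/6-31G(d), 24.0 kcal/mol at B3LYP-D3(BJ)/def2-TZVP, 27.6 kcal/mol at M06-2X/def2-TZVP and 28.1 kcal/mol at ωB97M-V/def2-TZVP. On the barrier, the blind forecast of 29.0 kcal/mol for the barrier in electronic energy above the reactant at its lowest located minimum at ωB97M-V/def2-TZVP//B3LYP-D3(BJ)/def2-SVP in the gas phase lies 0.9 kcal/mol over the calculated value and counts as a hit.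

Charge and bond order come next. By bond order is meant the Wiberg bond order in the IAO basis, by charge the IAO charge, at B3LYP-D3(BJ)/def2-SVP. The carbonyl end of the breaking bond goes from a charge of 0.39 e on C1 at the reactant end of the path to a charge of 0.41 e on C1 at the transition state. The methylene end goes from a charge of -0.30 e on C6 at the reactant end of the path to a charge of -0.36 e on C6 at the transition state.

How far have the four changing bonds come at the saddle point? The optimised structure shows C1-C6 with a bond order of 0.46, C1-C9 with a bond order of 1.28 and C8-C6 with a bond order of 1.36. Beside them stands C9-C8 with a bond order of 1.41. C1-C6 has made 54% of its change in bond order. The blind forecast that the transition state would be central holds: the saddle point is central.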